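`C[C:2](=[O:1])/[CH:6]=[CH:9]\[O:5][C:7](=O)c1ccccc1F>>C/[C:2]([O:1][C:7](=O)c1ccccc1F)=[CH:6]/[CH:9]=[O:5]`

`C[C:2](=[O:1])/[CH:6]=[CH:9]\[O:5][CH:7]=O>>C/[C:2]([O:1][CH:7]=O)=[CH:6]/[CH:9]=[O:5]`

Read from left to right, both reactions drawn here are of one class: each is a 1,5-shift of an acyl group between the two oxygens of an enol ester of a 1,3-dicarbonyl compound.

The two reactants differ at a single position, the group on C7: the 2-fluorophenyl member carries there a six-membered benzene ring with fluorine on the ring carbon next to the point of attachment, and the hydrogen member carries a hydrogen atom. The rest of the drawing is common to both. Each reactant has a methyl group on the ketone carbon C2, whose carbonyl oxygen is O1. C2 is joined to C6, and C6 is joined to C9 by a carbon-carbon double bond. C9 bears O5, the oxygen that links this chain to the acyl carbon C7, and C7 also bears a doubly bonded oxygen of its own. In both reactions O1-C7 forms and O5-C7 breaks, and the acyl group passes from O5 to O1. Along the chain, O1-C2 drops to a single bond, C2-C6 rises to a double bond, C6-C9 drops to a single bond and C9-O5 rises to a double bond. The varied group therefore stands directly on an atom that gains one bond and loses another, and the fluorine of the 2-fluorophenyl member stands three bonds from C7. Each product is again an enol ester: O1 bears the acyl group, C2 bears the methyl group and is double-bonded to C6, and C9 and O5 form an aldehyde group.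

The geometries come from B3LYP-D3(BJ)/def2-SVP for both kinds of energy, the harmonic frequencies from the same level; no lower barrier is named where the two lie within 1.0 kcal/mol; the zero of both barriers is the reactant at its lowest located minimum; every barrier below is computed at B3LYP-D3(BJ)/def2-SVP in the gas phase; a free energy here means 298.15 K and an ideal gas at 1 atm for every molecule.

In electronic energy the barrier is 16.6 kcal/mol for the 2-fluorophenyl member and 14.5 kcal/mol for the hydrogen member; the hydrogen member's is the lower by 2.1 kcal/mol.

The 2-fluorophenyl member comes to a barrier of 17.1 kcal/mol in free energy, the hydrogen member to one of 15.0 kcal/mol, a gap of 2.1 kcal/mol with the hydrogen member as the lower.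

The 2-fluorophenyl member's barrier moves by +0.5 kcal/mol from electronic energy to free energy, the hydrogen member's by +0.5 kcal/mol; the gap, the hydrogen member's barrier less the 2-fluorophenyl member's, stays at -2.1 kcal/mol: no move, to the tenth.

Among 311 counted pairs that 235 reactions of the class form, barriers move by 0.6 kcal/mol in the median, gaps by 0.4 kcal/mol, each taken without its sign; in eight of ten pairs the gap moves by 0.7 kcal/mol at most; of the 175 pairs whose gap is called in electronic energy, the order is kept in free energy by 148, turned round by none and too close to call for 27; the count holds this pair too.

Should a further pair of this class come up, the gap in free energy is usually found within 0.7 kcal/mol of the gap in electronic energy; against a gap's 0.4 kcal/mol, a barrier's own median move is 0.6 kcal/mol: more, but not twice as much; these numbers leave aside how near the harmonic treatment comes to the truth.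

The gap of this pair moves by 0.0 kcal/mol, which lies within the 0.7 kcal/mol of eight in ten; the pair's order holds: the hydrogen member has the lower barrier in electronic energy and in free energy.

How often such an estimate holds was counted on some computed cases of the class; for further cases it may hold less often.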